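The isopropoxy member: `CC(C)O/[CH:5]=[CH:7]\[CH2:3][O:4][C:2]#[N:9]>>CC(C)O[C@@H:5]([CH:7]=[CH2:3])[N:9]=[C:2]=[O:4]`

The propyl member: `CCC/[CH:5]=[CH:7]\[CH2:3][O:4][C:2]#[N:9]>>CCC[C@H:5]([CH:7]=[CH2:3])[N:9]=[C:2]=[O:4]`

Each of the two reactions drawn here, read from left to right, is a [3,3]-sigmatropic rearrangement of an allylic cyanate or thiocyanate to an isocyanate or isothiocyanate.

Same in both: the reacting chain, which runs C5, C7, C3, O4, C2, N9. C5 and C7 share the carbon-carbon double bond, C3 is a methylene joined to C7 and O4, and O4 carries the cyano group, with C2 triple-bonded to N9. Each reactant is an allylic cyanate with one substituent on C5, the alkene carbon that is not bonded to C3.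

The drawn change is the same for both: N9-C5 forms and O4-C3 breaks. Around the chain, C7-C5 drops to a single bond, C3-C7 rises to a double bond, C2-O4 rises to a double bond, and N9-C2 goes from triple to double. At the transition state the reacting atoms form a ring of six atoms.

The one group that changes is the one on C5. The isopropoxy member has an isopropoxy group there, attached through its oxygen; the propyl member has a propyl group, attached through its end carbon. Either group sits directly on an atom that gains a bond, and none of its own bonds forms or breaks.

Each product is an allylic isocyanate: C5 holds the group, a hydrogen, N9 of the isocyanate group, and a vinyl group made of C7 and C3. The isopropoxy member gives `C=C[C@@H](N=C=O)OC(C)C`, and the propyl member gives `C=C[C@@H](CCC)N=C=O`.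

Both members' barriers are counted from the reactant at its lowest located minimum; the barriers are given at B3LYP-D3(BJ)/def2-SVP, in the gas phase, all of them; one set of geometries, from B3LYP-D3(BJ)/def2-SVP, serves both kinds of energy, and the harmonic frequencies come from there too; at 1.0 kcal/mol or less a gap counts as too close to call; for the free energies every molecule counts as an ideal gas at 1 atm and 298.15 K.

The isopropoxy member comes to a barrier of 9.3 kcal/mol in electronic energy, the propyl member to one of 15.1 kcal/mol; between the two lies a gap of 5.8 kcal/mol, the isopropoxy member being the lower.

In free energy the calculation gives 8.7 kcal/mol for the isopropoxy member and 14.7 kcal/mol for the propyl member: the isopropoxy member has the lower barrier, by 6.0 kcal/mol.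

Between electronic energy and free energy the two barriers move by -0.6 kcal/mol (the isopropoxy member) and -0.4 kcal/mol (the propyl member); the propyl member's barrier less the isopropoxy member's makes a gap of +5.8 kcal/mol before the change and of +6.0 kcal/mol after, a move of 0.2 kcal/mol.

Over 206 counted pairs, made of 148 reactions of this class, the median size of a barrier's move is 0.6 kcal/mol, that of a gap's move 0.4 kcal/mol; 1.1 kcal/mol or less is the move of eight gaps in ten; among the 141 pairs with a called gap in electronic energy the order is the same in free energy for 125, the other way round for none and too close to call for 16; the count takes in this pair too.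

Should a further pair of this class come up, the gap in electronic energy stands for the gap in free energy, give or take 1.1 kcal/mol in eight cases of ten; against a gap's 0.4 kcal/mol, a barrier's own median move is 0.6 kcal/mol: more, but not twice as much; the 1.1 kcal/mol comes from the spread of the gaps' moves and says nothing of the error of the harmonic treatment.

For this pair the gap's move is 0.2 kcal/mol: within the 1.1 kcal/mol that covers eight cases of ten; the pair's order holds: the isopropoxy member has the lower barrier in electronic energy and in free energy.

How often such an estimate holds was counted on some computed cases of the class; for further cases it may hold less often.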